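I take the drawing as it stands: `Clc1cccc(-c2cc[n:4]cc2)c1.C[C:2](=[O:1])[O:7][OH:8]>>Clc1cccc(-c2cc[n+:4]([O-:8])cc2)c1.C[C:2]([OH:1])=[O:7]`. The left-hand ring has six atoms, five carbons and a nitrogen. N4 carries nothing beyond its two ring carbons, and each of those carbons bears one hydrogen. The aryl group stands on the ring carbon opposite N4, and its chlorine sits on a further ring, away from the reacting atoms. On the other molecule, O8 carries H8 and is bonded to O7. O7 sits on C2, and C2 also holds O1 by a double bond and carries a methyl group.

The step drawn here, read from left to right, is an oxidation of a pyridine at nitrogen to its N-oxide by a peracid.

Now I commit to the bond changes. N4-O8 forms. O8-O7 breaks. O8-H8 breaks, and H8-O1 forms. So two bonds form and two break. On the drawing, C2-O1 drops to a single bond, and O7-C2 rises to a double bond.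

The structures of this step, the saddle point and the minima on both sides, were optimised at B3LYP-D3(BJ)/def2-SVP. Every other level here is a single point on those geometries. That leaves me with open questions. How high is the saddle point? Where do the products lie? How far do those two numbers differ from level to level?

Read every energy as electronic energy at B3LYP-D3(BJ)/def2-SVP in the gas phase unless the sentence names something else, and every barrier as measured from the separated molecules.

I begin with the level of the structures themselves. The calculation gives a barrier of 12.5 kcal/mol above the separated molecules, in electronic energy at B3LYP-D3(BJ)/def2-SVP in the gas phase. For the two sides of the step, I note a -26.2 kcal/mol reaction energy between the separate, relaxed molecules of the two sides, in electronic energy at B3LYP-D3(BJ)/def2-SVP in the gas phase.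

Next I keep the same functional and change only the basis set. On those geometries, the calculation yields a barrier of 13.8 kcal/mol above the separated molecules, in electronic energy at B3LYP-D3(BJ)/def2-TZVP//B3LYP-D3(BJ)/def2-SVP in the gas phase. The two sides now stand at a -25.1 kcal/mol reaction energy between the separate, relaxed molecules of the two sides, in electronic energy at B3LYP-D3(BJ)/def2-TZVP//B3LYP-D3(BJ)/def2-SVP in the gas phase. I write down the shift: set against B3LYP-D3(BJ)/def2-SVP, B3LYP-D3(BJ)/def2-TZVP//B3LYP-D3(BJ)/def2-SVP raises the barrier, counted from the separated molecules, by 1.3 kcal/mol, both in electronic energy in the gas phase.

Now I change functional and basis set at once. On the same geometries, I arrive at a barrier of 24.3 kcal/mol above the separated molecules, in electronic energy at M06-2X/6-311+G(d,p)//B3LYP-D3(BJ)/def2-SVP in the gas phase. The two sides come out with a -24.6 kcal/mol reaction energy between the separate, relaxed molecules of the two sides, in electronic energy at M06-2X/6-311+G(d,p)//B3LYP-D3(BJ)/def2-SVP in the gas phase. I write down this shift as well: set against B3LYP-D3(BJ)/def2-SVP, M06-2X/6-311+G(d,p)//B3LYP-D3(BJ)/def2-SVP raises the barrier, counted from the separated molecules, by 11.8 kcal/mol, both in electronic energy in the gas phase.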